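Problem: for the reaction `C[CH3:5].C[N+:4](C)(CN)[O-:7]>>C[CH2:5][OH:7].C[N:4](C)CN`, how high is the barrier, and what is the reaction energy? The answer is wanted in the following convention. The RGD1 data set gives the saddle point and the energies: electronic energies at B3LYP-D3/TZVP in the gas phase, each side as the set optimised it, each molecule on its own. Ours, on the set's geometries, are the bond orders (Wiberg, IAO basis) and the IAO charges, at B3LYP-D3(BJ)/def2-SVP. The set assigned the saddle point to this reaction with a trained classifier, and it reports no path followed from it at a DFT level.

Solution. The drawn structures fix the bookkeeping. Ethane `C[CH3:5]` meets `C[N+:4](C)([O-:7])CN`, in which O7 carries a formal negative charge and N4 a formal positive one. The products are `C[CH2:5][OH:7]` and `C[N:4](C)CN`. In the products O7 stands between C5 and H5, so C5-H5 breaks and N4-O7 breaks, while O7-H5 forms and C5-O7 forms. Four bonds change around one oxygen atom.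

How high should the climb be? The forecaster reasoned that the carbon-hydrogen bond of ethane is strong and unpolarised. It thought that this oxygen would be a poor electrophile, since the neighbouring positive nitrogen should stabilise it. The forecaster judged that the substituent on nitrogen should weaken the nitrogen-oxygen bond somewhat. For the geometry it expected the carbon-hydrogen bond to be stretched substantially, and it expected the nitrogen-oxygen bond to be elongated but not broken.

Now the calculated case. The saddle point shows 1.12 Å for O7-H5 and 2.12 Å for C5-O7 and 1.99 Å for N4-O7 and 1.32 Å for C5-H5 at the transition state. The forecast of 1.90 Å for N4-O7 is 0.09 Å shorter than the calculated value and counts as a hit. On the other breaking bond, the forecast of 1.30 Å for C5-H5 is 0.02 Å shorter than the calculated value and counts as a hit. The bond orders say how far each bond has come: N4-O7 has made 69% of its change in bond order, and C5-H5 has made 62% of its change in bond order. Of the two forming bonds, O7-H5 has made 61% of its change in bond order, and C5-O7 has made 43% of its change in bond order. As a whole, the saddle point is central.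

The energies answer the question as set. The calculation finds a barrier above the separate reactants that comes to 43.0 kcal/mol. Concerning this height, the blind forecast of 37.0 kcal/mol for the barrier lies 6.0 kcal/mol under the calculated value. Comparing the two sides yields a -34.1 kcal/mol reaction energy. The way back has a 77.1 kcal/mol reverse barrier above the separate products.

In short: a barrier of 43.0 kcal/mol above the separate reactants at B3LYP-D3/TZVP; a reaction energy of -34.1 kcal/mol at B3LYP-D3/TZVP.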